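Which groups sit on the reacting atoms? The step as drawn is `COC(=O)[N:9]=[N+:4]=[N-:8].c1ccc(C[C:3]#[CH:2])nc1>>COC(=O)[n:9]1[n:4][n:8][c:3](Cc2ccccn2)[cH:2]1`. N9 of the azide carries the ester group, and N8 is the open end of the azide chain, with N4 between them. C2 is the terminal alkyne carbon with its hydrogen, and C3 carries a methylene group joined to a pyridine ring.

As drawn, from left to right, this step is a 1,3-dipolar cycloaddition of an azide to an alkyne.

Which bonds must form? Two bonds form, N9-C2 and N8-C3. The ring of the product has five atoms: three nitrogens and two carbons.

What would one expect from the structures alone? The forecaster reasoned that the ester group would make the azide more reactive than a simple alkyl azide. It thought the alkyne neither strongly activated nor deactivated. The forecaster expected a barrier lowered relative to that of an alkyl azide. The forecaster also expected the reaction to run downhill, since two pi bonds would be traded for two sigma bonds and a new ring would close.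

How high is the climb? What follows is electronic energy at ωB97M-V/def2-TZVP on geometries from B3LYP-D3(BJ)/def2-SVP in the gas phase, with each barrier counted from the separated molecules, wherever nothing else is named. The calculation finds a barrier of 21.4 kcal/mol at ωB97M-V/def2-TZVP//B3LYP-D3(BJ)/def2-SVP in the gas phase, in electronic energy, above the separated molecules. The blind forecast of 23.0 kcal/mol for the barrier in electronic energy above the separated molecules at ωB97M-V/def2-TZVP//B3LYP-D3(BJ)/def2-SVP in the gas phase came out 1.6 kcal/mol too high, which counts as a hit.

Does the kind of energy matter? Zero-point energy is the next term, and with it comes a barrier of 21.8 kcal/mol at ωB97M-V/def2-TZVP//B3LYP-D3(BJ)/def2-SVP in the gas phase, in electronic energy with zero-point energy, above the separated molecules. Enthalpy brings a barrier of 21.7 kcal/mol at ωB97M-V/def2-TZVP//B3LYP-D3(BJ)/def2-SVP in the gas phase, in enthalpy, above the separated molecules.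

The free energy of activation is the difference in Gibbs free energy between the saddle point and the starting state, the quantity that enters the rate constant. Its plain form appears as a barrier of 32.8 kcal/mol at ωB97M-V/def2-TZVP//B3LYP-D3(BJ)/def2-SVP in the gas phase, in free energy (harmonic, 1 atm), above the separated molecules. The treatment of the low modes gives a barrier of 34.7 kcal/mol at ωB97M-V/def2-TZVP//B3LYP-D3(BJ)/def2-SVP in the gas phase, in free energy (low modes after Grimme, 1 atm), above the separated molecules. The standard state is the remaining choice, and here the step has a barrier of 30.9 kcal/mol at ωB97M-V/def2-TZVP//B3LYP-D3(BJ)/def2-SVP in the gas phase, in free energy (harmonic, 1 M), above the separated molecules. With both choices made, the figure is a barrier of 32.8 kcal/mol at ωB97M-V/def2-TZVP//B3LYP-D3(BJ)/def2-SVP in the gas phase, in free energy (low modes after Grimme, 1 M), above the separated molecules.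

From where is the climb counted? The reactant end of the path is a minimum of its own, the complex that the two molecules form. That zero carries a barrier of 27.7 kcal/mol at ωB97M-V/def2-TZVP//B3LYP-D3(BJ)/def2-SVP in the gas phase, in electronic energy, above the complex of the two partners. Beside it stands a barrier of 27.6 kcal/mol at ωB97M-V/def2-TZVP//B3LYP-D3(BJ)/def2-SVP in the gas phase, in free energy (low modes after Grimme, 1 atm), above the complex of the two partners.

Where does the step lead? The path closes with a -59.7 kcal/mol reaction energy at ωB97M-V/def2-TZVP//B3LYP-D3(BJ)/def2-SVP in the gas phase, in electronic energy, between the minima at the two ends of the path. The geometry level gives a -59.2 kcal/mol reaction energy at B3LYP-D3(BJ)/def2-SVP in the gas phase, in electronic energy, between the minima at the two ends of the path. The step also shows a -67.6 kcal/mol reaction energy at ωB97M-V/def2-TZVP//B3LYP-D3(BJ)/def2-SVP in the gas phase, in electronic energy, between the separate, relaxed molecules of the two sides. The blind forecast of -62.0 kcal/mol for the reaction energy in electronic energy between the separate, relaxed molecules of the two sides at ωB97M-V/def2-TZVP//B3LYP-D3(BJ)/def2-SVP in the gas phase came out 5.6 kcal/mol too high.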